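Bonds to account for in `C[Si](C)(C)O/[CH:6]=[CH:5]\[CH2:4][O:8][C:3]#[N:1]>>C[Si](C)(C)O[C@@H:6]([CH:5]=[CH2:4])[N:1]=[C:3]=[O:8]`: N1-C6 forms, joining the nitrogen of the cyano group to the carbon that carries the silyl ether oxygen, and O8-C4 breaks, cutting the allyl part away from the cyanate oxygen. The starting molecule is an allyl cyanate. O8 links the cyano carbon C3 to the methylene carbon C4, and C4 sits on C5, one end of the double bond between C5 and C6. C6, the other end of that double bond, carries one hydrogen and a trimethylsilyloxy group, drawn cis to C4. N1 is the terminal atom of the cyano group and bears no substituent. At the transition state the reacting atoms form a ring of six atoms: N1, C3, O8, C4, C5 and C6. In the product, C5-C6 drops to a single bond and C4-C5 rises to a double bond, leaving C4 as a methylene end. C3-O8 rises to a double bond and N1-C3 drops from a triple to a double bond, giving an isocyanate group on C6. C6 is now a stereocentre as drawn, bearing hydrogen, the trimethylsilyloxy oxygen, N1 and C5.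

A card (the numbers of one class's reactions, counted together) of this reaction's class rests on 47 reactions that we have computed ourselves; each is, as drawn, a [3,3]-sigmatropic rearrangement of an allylic cyanate or thiocyanate to an isocyanate or isothiocyanate; without exception they start from an allyl cyanate. The card's members are told apart by the (Z) group on the end carbon of the allyl part of the cyanate; no other drawn feature differs among them. A barrier counts from the minimum at the reactant end of the path; all energies are electronic, at ωB97M-V/def2-TZVP//B3LYP-D3(BJ)/def2-SVP in the gas phase. The barriers on the card centre on a median of 18.9 kcal/mol and, for eight of ten, stay between 13.8 kcal/mol and 21.0 kcal/mol. Tried on its own members, each left out in turn, the median of the others misses the calculated barrier by 1.7 kcal/mol on the mean; 70% of these estimates lie within two kcal/mol. For this reaction, left out of the count, the card says 19.0 kcal/mol. For this reaction the calculation gives a barrier of 12.4 kcal/mol. Held against the range that eight in ten of the card's barriers fill, this barrier lies under its lower end. By 6.6 kcal/mol the estimate is too high: a miss larger than the card's mean error, 1.7 kcal/mol. At the saddle point, N1-C6 measures 2.42 Å to 2.66 Å in eight of ten of the card's reactions, 2.52 Å by the card's estimate and 2.71 Å in the calculation; O8-C4 measures 2.02 Å to 2.08 Å in eight of ten of the card's reactions, 2.04 Å by the card's estimate and 2.04 Å in the calculation.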